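The question is which bonds change between the labelled atoms in the step `COC(=O)Oc1ccc([N:6]2[CH2:2][C:8]2(C#N)C#N)cc1>>COC(=O)Oc1ccc([N+:6](=[CH2:2])[C-:8](C#N)C#N)cc1`, and what sits at those atoms.

N6 carries a benzene ring, C8 carries two cyano groups, and C2 carries two hydrogens. Opposite N6 on the benzene ring stands a methyl carbonate group, joined to the ring through an oxygen atom; its carbonyl carbon also bears a methoxy group. As drawn, from left to right, this step is a ring opening of an aziridine to an azomethine ylide.

The reactant is a neutral molecule whose three-membered ring is made of N6, C2 and C8. In this ring, N6 has three single bonds: one to C2, one to C8 and one to the benzene ring. C8 is a quaternary carbon, with its four bonds going to N6, to C2 and to the two cyano carbons. C2 is the methylene carbon of the ring, bonded to N6 and C8.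

One bond breaks: C8-C2, the ring bond between the methylene carbon and the carbon with the two cyano groups. N6-C2 rises to a double bond. The three-membered ring is gone in the product, and no new pair of atoms becomes bonded. N6 now bears a formal positive charge and a double bond to the methylene end C2, and it remains singly bonded to C8 and the benzene ring. C8 now bears a formal negative charge, and it keeps its two cyano groups. The benzene ring and the methyl carbonate group stand on both sides of the reaction as drawn in the reactant.

Geometries from B3LYP-D3(BJ)/def2-SVP; on them electronic energies in the gas phase, barriers from the reactant at its lowest located minimum. At B3LYP-D3(BJ)/def2-SVP this step's barrier is 24.4 kcal/mol, at ωB97M-V/def2-TZVP 32.5 kcal/mol: a move by +8.1 kcal/mol. Among the 57 steps of its class computed alike the median move is +8.1 kcal/mol; between +7.3 kcal/mol and +8.3 kcal/mol lie eight of ten: this step lies inside that span. The barrier at B3LYP-D3(BJ)/def2-SVP with the class's median added came within 0.8 kcal/mol of the barrier at ωB97M-V/def2-TZVP in eight of ten or more of these steps: allow for as much on a next step of the class. For this step too the sum came within the allowance: 32.5 kcal/mol, 0.0 kcal/mol from its barrier at ωB97M-V/def2-TZVP.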